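As drawn, `C[C:3]#[N+:4][N-:5][C:10](c1ccccc1)=[C:9](C)[CH3:8]>>C/[CH:3]=[N:4]/[N:5]=[C:10](/c1ccccc1)[C:9](C)=[CH2:8]` has a methyl group on C3, a phenyl group on C10 and two methyl groups on C9, one of them C8, which carries H8.

As drawn, from left to right, this step is a [1,6] shift of hydrogen from a methyl group, cis to the dipole on the far carbon of the vinyl group, to the nitrile carbon of an N-vinyl nitrile imine, giving an azine. This shift is one of two rival steps of this nitrile imine, and this calculation does not show it to beat the other, ring closure to a 4H-pyrazole.

What is the molecule on the left? It is the nitrile imine `C[C:3]#[N+:4][N-:5][C:10](=[C:9](C)[CH3:8])c1ccccc1`. C3 is triply bonded to N4, which bears the positive formal charge. N5 bears the negative formal charge and is singly bonded to C10, and a double bond joins C10 to C9.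

What stands on the right? It is the azine `[CH2:8]=[C:9](C)/[C:10](=[N:5]\[N:4]=[CH:3]\C)c1ccccc1`, which has no formal charges. Its C3 bears the former H8 beside the methyl group, and C8 is a methylene end on C9.

Which bonds are new, and which are gone? H8 passes from C8 to C3: H8-C3 forms and H8-C8 breaks.

How does the drawing of the chain differ between the two sides? C8-C9 rises to a double bond, and C10-N5 rises to a double bond. C9-C10 drops to a single bond. N4-C3 is a triple bond in the nitrile imine and a double bond in the azine.

The comparison is of electronic energies in the gas phase; both levels are run on one set of geometries, from B3LYP-D3(BJ)/def2-SVP; a reaction energy is the difference between the reactant and the product, each at its lowest located minimum. This step's reaction energy reads -21.0 kcal/mol at B3LYP-D3(BJ)/def2-SVP and -22.0 kcal/mol at B3LYP-D3(BJ)/def2-TZVP; that is a shift of -1.0 kcal/mol. For this class (99 counted steps), the median shift is -1.4 kcal/mol and eight of ten fall between -1.9 kcal/mol and -0.7 kcal/mol; this step is not among those counted; it lies inside that span. Given a further step of the class, take 1.4 kcal/mol off the value at B3LYP-D3(BJ)/def2-SVP, and the result estimates that step's reaction energy at B3LYP-D3(BJ)/def2-TZVP, usually to within 0.7 kcal/mol, as far as that span reaches from the median; such a margin covers the move from one level to the other and says nothing of the error left at the second. For this step the rule yields -21.0 kcal/mol less 1.4 kcal/mol, that is -22.4 kcal/mol; at B3LYP-D3(BJ)/def2-TZVP the calculation gives -22.0 kcal/mol, 0.4 kcal/mol away, inside the margin; taken over unchanged, the value at B3LYP-D3(BJ)/def2-SVP would lie 1.0 kcal/mol from the one at B3LYP-D3(BJ)/def2-TZVP.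

How often such an estimate holds was counted on some computed cases of the class; for further cases it may hold less often.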